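`C[C:5]#[N+:2][S-:8].C1CC[C:7](=[O:1])C1`

C5-O1 and S8-C7 are the two bonds to be made in `C[C:5]#[N+:2][S-:8].C1CC[C:7](=[O:1])C1>>C[C:5]1=[N:2][S:8][C:7]2(CCCC2)[O:1]1`, and no bond breaks outright: C5-N2 and O1-C7 stay in place with a change of order. As drawn, from left to right, this step is a 1,3-dipolar cycloaddition of a nitrile sulfide to a carbonyl group.

What does the nitrile sulfide bring to the step? The molecule `C[C:5]#[N+:2][S-:8]` offers a chain of three reacting atoms: C5, N2 and S8. C5 carries a methyl group and is joined to N2 by a triple bond. N2 bears the formal positive charge. S8 stands at the end of the chain, bears the formal negative charge and has N2 as its sole neighbour.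

What does the other partner bring? The molecule `[O:1]=[C:7]1CCCC1` is cyclopentanone, a five-membered ring of C7 and four methylene groups. C7 is the carbonyl carbon, double-bonded to O1, and its two remaining neighbours are ring methylene groups. O1 is terminal and uncharged.

Which atom meets which? The two ends of the chain take up the two atoms of the carbonyl group: the carbon end, C5, bonds to the oxygen, O1, and the sulfur end, S8, bonds to the carbon, C7.

What is new in the product? The molecule `C[C:5]1=[N:2][S:8][C:7]2(CCCC2)[O:1]1` contains a new five-membered ring of C5, N2, S8, C7 and O1. C5-N2 drops to a double bond, and O1-C7 drops to a single bond. C5 keeps its methyl group and now bears O1. C7 now bears O1 and S8 beside its two methylene groups, and it is a spiro centre shared by the new ring and the cyclopentane ring. The product as drawn carries no formal charges.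

Counted from the separated molecules: electronic energies, gas phase, geometries from B3LYP-D3(BJ)/def2-SVP throughout. From B3LYP/def2-SVP to B3LYP-D3(BJ)/def2-SVP this step's barrier goes from 11.9 kcal/mol to 4.4 kcal/mol: by -7.5 kcal/mol. In its class, 35 steps computed alike, the same change comes to -7.5 kcal/mol in the median and to between -9.1 kcal/mol and -5.8 kcal/mol in eight of ten: this step lies inside that span. Add the class's median to a barrier at B3LYP/def2-SVP: in eight of ten or more of these steps the sum lay within 1.7 kcal/mol of the barrier at B3LYP-D3(BJ)/def2-SVP; on a next step of the class allow for as much. On this step itself 11.9 kcal/mol with the median added gives 4.4 kcal/mol, 0.0 kcal/mol from the 4.4 kcal/mol at B3LYP-D3(BJ)/def2-SVP: within that allowance; with nothing added the two barriers lie 7.5 kcal/mol apart; this step is itself among the 35 steps counted.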